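The question: what happens, bond by bond, in the step `C[NH:1][CH2:8][C@@:4](C)(N)[NH:5]O>>C[NH:1][C@@:4](C)(N)[CH2:8][NH:5]O`, and how high is its barrier?

The bonds change in a ring of four atoms at the transition state: N1, C8, C4 and N5. C4-N1 forms and C8-N5 forms, while C4-N5 breaks and C8-N1 breaks. The two nitrogens trade carbons: N1, which carries a methyl group, moves from C8 to C4, and N5, which carries a hydroxy group, moves from C4 to C8. C8 is a methylene carbon, and C4 also carries a methyl group and an amino group. The bond between the two carbons stays in place.

Do the four bonds change in one stage or in several? In the calculation, the path runs in one stage. How long are the bonds at the saddle point? The two breaking bonds start from C4-N5 measuring 1.49 Å at the reactant end of the path and C8-N1 measuring 1.44 Å. The optimised saddle point has 2.23 Å for C4-N1 and 2.03 Å for C8-N5 and 2.45 Å for C4-N5 and 2.01 Å for C8-N1 at the transition state.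

For the progress of each bond, the charges are IAO charges and the bond orders are of Wiberg's kind, in the IAO basis. Which bonds have come furthest? C4-N5 has made 88% of its change in bond order at the transition state, and C8-N1 has made 61% of its change in bond order. On the forming side, C8-N5 has made 37% of its change in bond order, and C4-N1 has made 16% of its change in bond order. As for the sequence, along the path C4-N1 lags behind C4-N5, and along the path C4-N1 lags behind C8-N1. Where does the saddle point lie between the two ends? On average the four forming and breaking bonds stand at 50% of their change in bond order at the transition state, and the saddle point is central. The structure has a synchronicity of 0.68 at the transition state.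

Which bonds carry the motion across the saddle point? The mode in question is a single imaginary frequency of 771i cm-1. Of the stretching of the four forming and breaking bonds in the imaginary mode, C8-N1 makes up 48%, and of the stretching of the four forming and breaking bonds in the imaginary mode, C8-N5 makes up 41%.

How high is the climb, and where does the step end? Unless something else is named, an energy here is an electronic energy at B3LYP-D3(BJ)/def2-SVP in the gas phase, and a barrier is counted from the minimum at the reactant end of the path. The calculation gives a barrier in electronic energy above the minimum at the reactant end of the path at B3LYP-D3(BJ)/def2-SVP in the gas phase that comes to 95.0 kcal/mol. The step ends with a 3.5 kcal/mol reaction energy in electronic energy between the minima at the two ends of the path at B3LYP-D3(BJ)/def2-SVP in the gas phase. For steps much like this one the more reliable ωB97M-V/def2-TZVP puts the barrier about 9 kcal/mol higher than B3LYP-D3(BJ)/def2-SVP does, which would make it about 104 kcal/mol for this step.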